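Start at the reactant end of the path, with every bond as drawn, and take the whole reaction in at one look: `CO/[CH:4]=[CH:7]/[CH2:8][SiH2:2]C>>CO[C@H:4]([CH:7]=[CH2:8])[SiH2:2]C`. As drawn, from left to right, this step is a 1,3-silyl shift of an allylsilane. What do you have on the left? Read it from the silicon outward. Si2 carries a methyl group and two hydrogens, and it is bonded to the methylene carbon C8. C8 is bonded to C7, and C7 is joined by a double bond to C4. C4 carries a hydrogen and the methoxy group. And on the right? Si2 is bonded to C4, with its methyl group and its two hydrogens unchanged. The methoxy group has stayed on C4, and C7 and C8 now make up a vinyl group on that same carbon, with C8 as its methylene end. C4 carries four different groups on the right, and the drawing gives it one fixed configuration. So what has to change? Go through the chain of three carbons with me. Si2-C4 forms and Si2-C8 breaks. C8-C7 rises to a double bond and C7-C4 drops to a single bond. Silicon has changed carbons, and the double bond has changed place with it.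

Now a convention for all that comes: energies are given in electronic energy at B3LYP-D3(BJ)/def2-SVP in the gas phase, unless something else is named, and a barrier is counted from the minimum at the reactant end of the path. For the bonds, by bond order is meant the Wiberg bond order in the IAO basis.

Time to walk the path. Where does the transition state lie? The transition state is reached at 51% of the stretch of the path in which the bonds change. How high is it? The path has a barrier in electronic energy above the minimum at the reactant end of the path at B3LYP-D3(BJ)/def2-SVP in the gas phase that comes to 58.5 kcal/mol. Right beside it stands a barrier in electronic energy above the minimum at the reactant end of the path at ωB97M-V/def2-TZVP//B3LYP-D3(BJ)/def2-SVP in the gas phase that comes to 56.4 kcal/mol. Now turn to Si2 and its two carbons, C4 and C8, at the saddle point. 51% of the way along the stretch of the path in which the bonds change the electronic energy at B3LYP-D3(BJ)/def2-SVP in the gas phase lies 58.5 kcal/mol above the minimum at the reactant end of the path; Si2-C4 measures 2.31 Å (bond order 0.27), Si2-C8 measures 2.37 Å (0.22). How far have the two changing bonds come there, by bond order? The two forming and breaking bonds have made 54% of their change in bond order at the transition state, on average: by that measure (under 40% early, over 60% late) it is central; where it lies on the way, in per cent of the stretch, is another measure. The path has a single stage.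

Go on along the stretch now, with your eye on Si2 and the same two carbons. 97% of the way along the stretch of the path in which the bonds change the electronic energy at B3LYP-D3(BJ)/def2-SVP in the gas phase lies 31.0 kcal/mol above the minimum at the reactant end of the path; Si2-C4 measures 1.97 Å (bond order 0.79), Si2-C8 measures 2.83 Å (0.05). The path goes on beyond the point at 97% of that stretch: the energy there is still 18.2 kcal/mol above the minimum at the product end of the path. The step has a reaction energy in electronic energy between the minima at the two ends of the path at B3LYP-D3(BJ)/def2-SVP in the gas phase that comes to 12.8 kcal/mol.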